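A: The bonds to account for in `FC(F)(F)c1cccc(C[S:7][O:1][CH2:3][C:5]#[CH:8])c1>>FC(F)(F)c1cccc(C[S@@:7]([CH:8]=[C:5]=[CH2:3])=[O:1])c1` are C8-S7, which forms, and C3-O1, which breaks.

B: The new bond joins two atoms that are not neighbours in the reactant. What lies between them?

A: Three atoms. Read the chain from the sulfur: S7, O1, C3, C5, C8. S7 holds two single bonds, one to O1 and one to the benzylic carbon. O1 is joined to the methylene carbon C3, C3 is joined to C5, and C5 carries a triple bond to the terminal carbon C8, which bears one hydrogen.

B: Once C3-O1 breaks, what is left at O1?

A: Its only partner is S7, and O1-S7 rises to a double bond. That is the oxygen of the sulfoxide in the product.

B: And the three carbons?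

A: C5-C3 rises to a double bond, while C8-C5, triple in the reactant, is double in the product. The result is an allene: C3 is a terminal methylene, C5 is the middle carbon and C8 carries S7.

B: What does the sulfur look like as drawn in the product?

A: S7 now has three neighbours, namely O1, C8 and the benzylic carbon, and the drawing marks it as a stereocentre.

B: Does the rest of the molecule take part?

A: The benzylic carbon stays on S7 on both sides, and the benzene ring keeps its trifluoromethyl group meta to that carbon. No atom leaves, so the product is an isomer of the reactant.

B: What shape do the reacting atoms take?

A: At the saddle point S7, O1, C3, C5 and C8 form a ring of five atoms.

B: Each number in a solvent rests on single points at the gas-phase geometries, in electronic energy at B3LYP-D3(BJ)/def2-SVP, and is set against the gas phase; the barrier is counted from the minimum at the reactant end of the path; up to 0.5 kcal/mol counts as about the same.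

A: For the step from the sulfenate to the sulfoxide, the calculation finds a barrier of 21.0 kcal/mol in the gas phase.

B: In acetonitrile the conductor-like model lowers the barrier by 0.1 kcal/mol and SMD lowers it by 0.1 kcal/mol: both count as about the same as in the gas phase.

A: In toluene the conductor-like model leaves the barrier unchanged to the tenth of a kcal/mol and SMD leaves it unchanged to the tenth of a kcal/mol: both count as about the same as in the gas phase.

B: Acetonitrile and toluene leave the barrier about where the other does, 0.1 kcal/mol apart, both in the conductor-like model.

A: By charge is meant the IAO charge.

B: The labelled atoms are S7, O1, C3, C5 and C8 as drawn, and the bonds changing at them are C8-S7, which forms, C3-O1, which breaks, C5-C3 and O1-S7, each of which rises to a double bond, and C8-C5, triple in the reactant and double in the product.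

A: At the transition state the labelled atoms bear 0.59 e more charge, signs aside, than at the reactant end of the path. Of every 100 steps computed alike whose labelled atoms bear over 0.10 e more charge, signs aside, at the transition state, acetonitrile in the conductor-like model lowers the barrier in 62, leaves it about the same in 21 and raises it in 17: this step is one of the 21 with about the same barrier; in SMD acetonitrile leaves this step's barrier about the same.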